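`COC(=O)C[C@:4]1(c2ccccc2)[CH2:2][C:8](=O)[O:3]1`

C2-C8 and C4-O3 have to break, and C2-C4 and O3-C8 have to gain double-bond character, on the way across `COC(=O)C[C@:4]1(c2ccccc2)[CH2:2][C:8](=O)[O:3]1>>COC(=O)C[C:4](c1ccccc1)=[CH2:2].O=[C:8]=[O:3]`. As drawn, from left to right, this step is a loss of carbon dioxide from a beta-lactone ([2+2] cycloreversion to an alkene).

What is the reactant? It is a lactone with a four-membered ring of three carbons and one oxygen. Going round the ring, C4 is joined to C2, C2 to C8, C8 to O3, and O3 back to C4.

What sits on each of these ring atoms? C2 is a methylene carbon and carries two hydrogens. C8 is the carbonyl carbon of the lactone, with a double bond to an oxygen outside the ring. O3 is the ring oxygen and bears no substituent. C4 is the one stereocentre of the molecule: beyond C2 and O3 it carries a phenyl ring and a side chain, a methylene group that leads to a methyl ester. The bonds from C4 to these two groups stay intact.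

Where does the ring come apart? C2-C8 and C4-O3 lie on opposite sides of the ring and share no atom. Their loss leaves two fragments, one holding C2 and C4, the other holding C8, O3 and the carbonyl oxygen.

What is new in the products? C2-C4 rises to a double bond, which makes C2 a methylene end and leaves C4 with the phenyl ring and the side chain. O3-C8 rises to a double bond, and C8 now bears two double bonds to oxygen, as carbon dioxide.

Barriers from the reactant at its lowest located minimum, in electronic energy, in the gas phase, on geometries optimised at B3LYP-D3(BJ)/def2-SVP. -0.4 kcal/mol: by so much this step's barrier moves from M06-2X/def2-TZVP, 40.3 kcal/mol, to ωB97M-V/def2-TZVP, 39.9 kcal/mol. Over 167 steps of the class, computed alike, that change has a median of -0.6 kcal/mol; its middle eight tenths run from -1.2 kcal/mol to 0.0 kcal/mol: this step lies inside that span. The barrier at M06-2X/def2-TZVP with the class's median added came within 0.6 kcal/mol of the barrier at ωB97M-V/def2-TZVP in eight of ten or more of these steps: allow for as much on a next step of the class. For this step the sum is 39.7 kcal/mol and the barrier at ωB97M-V/def2-TZVP 39.9 kcal/mol: 0.2 kcal/mol apart, within the allowance; without the median added the miss is 0.4 kcal/mol; this step is itself among the 167 steps counted.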